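Which bonds change when this silyl group shifts along its chain, and what should I allow for on the barrier of a step like it?

Start with what the structures show as drawn: `CC(=O)c1ccc(/[CH:3]=[CH:4]/[CH2:7][SiH3:2])cc1>>CC(=O)c1ccc([C@@H:3]([CH:4]=[CH2:7])[SiH3:2])cc1`. As drawn, from left to right, this step is a 1,3-silyl shift of an allylsilane.

Take the three carbons of the chain in turn. C3 carries one hydrogen and the benzene ring, and a double bond joins it to C4, drawn trans, with the ring and C7 on opposite sides. C4 carries one hydrogen. C7 is a methylene carbon bonded to C4 and to Si2. Si2 carries three hydrogens, and in the reactant its one bond to carbon is Si2-C7. C3 stands two bonds away from C7, through C4.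

The benzene ring has six carbons and two substituents, para to each other: the allyl chain and an acetyl group. The ring sits directly on C3, and the acetyl group stands at the opposite ring position, with no bond to any reacting atom. Reactant and product are isomers, so one molecule rearranges: nothing enters and nothing leaves.

Now the bonds, read between the labelled atoms. Si2-C3 forms and Si2-C7 breaks. C7-C4 rises to a double bond, and C4-C3 drops to a single bond. The bond from C3 to the ring stays in place, and no hydrogen changes its carbon. In the product, C3 bears hydrogen, the ring, Si2 and C4, and it is a stereocentre, drawn with one configuration. C4 and C7 now make a terminal vinyl group, with C7 as its methylene end.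

Counted from the reactant at its lowest located minimum: electronic energies, gas phase, geometries from B3LYP-D3(BJ)/def2-SVP throughout. -2.3 kcal/mol: by so much this step's barrier moves from B3LYP/def2-SVP, 49.4 kcal/mol, to B3LYP-D3(BJ)/def2-SVP, 47.1 kcal/mol. The class's own record, 138 steps computed alike: a median move of -1.6 kcal/mol, eight of ten from -2.6 kcal/mol to -0.4 kcal/mol: this step lies inside that span. What to allow for on a next step of this class computed alike: 1.2 kcal/mol around the barrier at B3LYP/def2-SVP with the class's median added, as in eight of ten or more of these steps. On this step itself 49.4 kcal/mol with the median added gives 47.8 kcal/mol, 0.7 kcal/mol from the 47.1 kcal/mol at B3LYP-D3(BJ)/def2-SVP: within that allowance; taken as it is, the barrier at B3LYP/def2-SVP misses that at B3LYP-D3(BJ)/def2-SVP by 2.3 kcal/mol; this step is one of the 138 steps counted.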